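`c1ccc([C:2]([CH:1]=[C:9]=[O:8])=[O:6])cc1.FC(F)(F)[C:3]#[CH:10]>>FC(F)(F)[c:3]1[c:9](=[O:8])[cH:1][c:2](-c2ccccc2)[o:6][cH:10]1`

`c1ccc([C:2]([CH:1]=[C:9]=[O:8])=[O:6])cc1.C[C:3]#[CH:10]>>C[c:3]1[c:9](=[O:8])[cH:1][c:2](-c2ccccc2)[o:6][cH:10]1`

The pair shown is made of two reactions of a single class: from left to right as drawn, a [4+2] cycloaddition of an alpha-oxoketene with an alkyne to a 4H-pyran-4-one each time.

The trifluoromethyl member and the methyl member hold one and the same alpha-oxoketene on the left-hand side, `c1ccc([C:2]([CH:1]=[C:9]=[O:8])=[O:6])cc1`, in which C1 links the ketene carbon C9, doubly bonded to O8, to the benzoyl carbon C2, doubly bonded to O6. Its partner on that side is a terminal alkyne with the triple bond C10-C3, where C10 carries hydrogen: `FC(F)(F)[C:3]#[CH:10]` in the trifluoromethyl member and `C[C:3]#[CH:10]` in the methyl member. The right-hand side of each reaction is one molecule, `FC(F)(F)[c:3]1[c:9](=[O:8])[cH:1][c:2](-c2ccccc2)[o:6][cH:10]1` in the trifluoromethyl member and `C[c:3]1[c:9](=[O:8])[cH:1][c:2](-c2ccccc2)[o:6][cH:10]1` in the methyl member, with a six-membered ring running through O6, C2, C1, C9, C3 and C10.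

The bond changes as drawn are the same in both reactions. Two bonds stand on the right-hand side that the left-hand side lacks: O6-C10 and C9-C3, which close the ring. No connection between two atoms of the left-hand side is gone. O6-C2 drops to a single bond, C1-C9 drops to a single bond, C2-C1 rises to a double bond, and C10-C3 is a double bond in the ring.

The one group changed from one member to the other is the substituent on C3: trifluoromethyl in the trifluoromethyl member, methyl in the methyl member. On the left-hand side it is bonded to C3 as an alkyne carbon, and on the right-hand side to C3 as a ring carbon with C9 and C10 as neighbours; on each side it sits directly on an atom whose bonds change.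

Lower means further towards the negative; at 1.0 kcal/mol or less apart, two reaction energies are too close to call; at neither level is a structure relaxed again: reactants and products stand as optimised at B3LYP-D3(BJ)/def2-SVP; gas phase and electronic energy are common to the four reaction energies; either member's reaction energy is a difference between the separate, relaxed molecules of the two sides: right-hand side less left-hand side.

The trifluoromethyl member has a reaction energy of -68.0 kcal/mol at B3LYP-D3(BJ)/def2-SVP, the methyl member one of -62.6 kcal/mol, so that the trifluoromethyl member lies 5.4 kcal/mol lower.

At B3LYP-D3(BJ)/def2-TZVP the trifluoromethyl member shows a reaction energy of -59.1 kcal/mol, the methyl member one of -54.7 kcal/mol; the two differ by 4.4 kcal/mol, with the trifluoromethyl member the lower.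

The methyl member's reaction energy less the trifluoromethyl member's equals the energy of an exchange on paper, in which the methyl member's reaction runs forwards and the trifluoromethyl member's backwards.

From B3LYP-D3(BJ)/def2-SVP to B3LYP-D3(BJ)/def2-TZVP, +8.9 kcal/mol is the shift of the trifluoromethyl member's reaction energy and +7.9 kcal/mol that of the methyl member's: the difference goes from +5.4 kcal/mol to +4.4 kcal/mol, a change of 1.0 kcal/mol.

From 229 reactions of this class 333 pairs were formed and counted: the median shift of a reaction energy is 7.8 kcal/mol in size, the median change of a difference 0.3 kcal/mol; eight in ten differences change by 0.7 kcal/mol or less; 217 pairs can be ranked at B3LYP-D3(BJ)/def2-SVP, and at B3LYP-D3(BJ)/def2-TZVP the ranking is unchanged in 210, reversed in none and lost, as too close, in 7; this pair was itself counted.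

If a further pair from the class is to be judged, take the difference at B3LYP-D3(BJ)/def2-TZVP to be its value at B3LYP-D3(BJ)/def2-SVP: within 0.7 kcal/mol of that value eight times out of ten; the lower member stays the lower in 210 of 217 pairs that can be ranked; single reaction energies are shifted at least twice as much, 7.8 kcal/mol against 0.3 kcal/mol in the median; what is measured is the change of level, not the error of either level.

This pair: a change of 1.0 kcal/mol in the difference, outside the 0.7 kcal/mol that covers eight pairs in ten; and the trifluoromethyl member keeps the lower reaction energy from B3LYP-D3(BJ)/def2-SVP to B3LYP-D3(BJ)/def2-TZVP.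

How often such an estimate holds was counted on some computed cases of the class; for further cases it may hold less often.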